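`O=c1o[cH:3][cH:8][cH:7][c:9]1F.C[Si](C)(C)[C:2]#[CH:6]`

Student: If I replace the hydrogen on one end of the triple bond with a trimethylsilyl group, does anything change in the reaction itself?

Tutor: How much can one group on C2 alter a step in which that very carbon takes on a new bond? Let us start with the drawings. The trimethylsilyl member is `O=c1o[cH:3][cH:8][cH:7][c:9]1F.C[Si](C)(C)[C:2]#[CH:6]>>C[Si](C)(C)[C:2]1=[CH:6][C@H:3]2OC(=O)[C@:9]1(F)[CH:7]=[CH:8]2`, and the hydrogen member is `O=c1o[cH:3][cH:8][cH:7][c:9]1F.[CH:2]#[CH:6]>>O=C1O[C@H:3]2[CH:8]=[CH:7][C@:9]1(F)[CH:2]=[CH:6]2`.

Read the ring partner first. C9 carries the fluorine and is bonded to the carbonyl carbon, C3 is bonded to the ring oxygen, and C7 and C8 lie between them. Two bonds form: C9-C2 and C3-C6. The ring carbons C9 and C3 are thus joined by a new two-carbon bridge. Inside the old ring, C7-C8 rises to a double bond, C9-C7 drops to a single bond and C8-C3 drops to a single bond; in the new bridge, C2-C6 drops from a triple to a double bond.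

Now the change. The group that varies stands on C2, an atom that gains a bond, and its neighbour C6 carries hydrogen in both members. Three questions are open. What happens to the barrier? Does C9-C2, the bond at the carbon bearing the group, come out differently at the transition state? And what about C3-C6, which forms at the neighbouring carbon?

Energies are needed for the barrier, and the level is ωB97M-V/def2-TZVP//B3LYP-D3(BJ)/def2-SVP in the gas phase and the energies are given in electronic energy, unless something else is named; a barrier is counted from the separated molecules. For this pair, from the hydrogen member to the trimethylsilyl member the barrier in electronic energy above the separated molecules at ωB97M-V/def2-TZVP//B3LYP-D3(BJ)/def2-SVP in the gas phase goes down by 2.0 kcal/mol, from 21.3 kcal/mol to 19.3 kcal/mol.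

Turn next to the transition states themselves. For what follows, the bond orders are of Wiberg's kind, in the IAO basis, at B3LYP-D3(BJ)/def2-SVP. On the position along the path, the transition state is early in both members.

Take the bond at the substituted carbon. How far has C9-C2 come in each member? The two members are about the same in the mean share of their change in bond order that the two forming bonds have made and the share of its change in bond order that C9-C2 has made, all at the transition state.

Then the other new bond, formed at C6. How far has C3-C6 come? The share of its change in bond order that C3-C6 has made at the transition state of the trimethylsilyl member, 42%, is larger than that at the transition state of the hydrogen member, 36%.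

Within each member, how do the two new bonds stand against each other? At the transition state of the hydrogen member, C3-C6 and C9-C2 are about equally far along, and at the transition state of the trimethylsilyl member, C3-C6 is further along than C9-C2.

How evenly do the bonds change, then? The synchronicity at the transition state of the hydrogen member, 0.93, is larger than that at the transition state of the trimethylsilyl member, 0.76.

And where does the step end, once the bridge is closed? The reaction energy in electronic energy between the separate, relaxed molecules of the two sides at ωB97M-V/def2-TZVP//B3LYP-D3(BJ)/def2-SVP in the gas phase for the hydrogen member, -40.9 kcal/mol, is lower than that for the trimethylsilyl member, -36.5 kcal/mol.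

Finally, set the two barriers side by side once again: the barrier in electronic energy above the separated molecules at B3LYP-D3(BJ)/def2-SVP in the gas phase for the trimethylsilyl member, 12.7 kcal/mol, is lower than that for the hydrogen member, 17.4 kcal/mol.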